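At the reactant end of the path there are two partners, with every bond as drawn on the left of this scheme: `C1C[N+:5]([O-:6])=[CH:3]C1.C[C:8]([N+](=O)[O-])=[CH2:4]>>C[C@@:8]1([N+](=O)[O-])[O:6][N:5]2CCC[C@H:3]2[CH2:4]1`. As drawn, from left to right, this step is a 1,3-dipolar cycloaddition of a nitrone to an alkene.

The first partner is a five-membered ring with one nitrogen in it, N5. That nitrogen carries a positive charge, bears O6 with its negative charge, and is double-bonded to C3, a ring carbon with one hydrogen. The second partner is a small alkene. C4 is its methylene end, double-bonded to C8, and C8 carries a methyl group and the nitro group.

Reading the two sides of the scheme against each other, two bonds form: C3-C4 and O6-C8. C3-N5 drops to a single bond, and so does C4-C8. A new five-membered ring closes through O6, N5, C3, C4 and C8, and it shares C3-N5 with the old ring. C8 ends up carrying four groups: the methyl group, the nitro group, O6 and C4. The transition state in this calculation is the exo one, with the nitro group as the reference group.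

A scheme like this tells me what is made, and I also want the route. For the numbers, unless the sentence names something else, read every energy as electronic energy at B3LYP-D3(BJ)/def2-SVP in the gas phase and every barrier as measured from the complex of the two partners. For the bonds, by bond order is meant the Wiberg bond order in the IAO basis.

Where does the transition state lie? The transition state is reached at 41% of the stretch of the path in which the bonds change. How far have the two forming bonds come there? The two forming bonds have made 37% of their change in bond order at the transition state, on average: by that measure (under 40% early, over 60% late) it is early; where it lies on the way, in per cent of the stretch, is another measure. And how high is it? The climb comes out as a barrier of 11.7 kcal/mol at B3LYP-D3(BJ)/def2-SVP in the gas phase, in electronic energy, above the complex of the two partners. The second figure for the same climb is a barrier of 15.0 kcal/mol at ωB97M-V/def2-TZVP//B3LYP-D3(BJ)/def2-SVP in the gas phase, in electronic energy, above the complex of the two partners.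

Which of the two new bonds has come further at the transition state? C3-C4 is further along than O6-C8 at the transition state.

Now watch the two pairs of atoms, C3 with C4 and O6 with C8. 49% into the stretch of the path in which the bonds change, the electronic energy at B3LYP-D3(BJ)/def2-SVP in the gas phase stands at 10.2 kcal/mol above the complex of the two partners; C3-C4 is 1.90 Å long (bond order 0.64), O6-C8 is 2.12 Å long (0.37).

Do the two new bonds change together or one after the other? Along the path O6-C8 lags behind C3-C4. In figures, C3-C4 has made half of its change by 42% of the stretch of the path in which the bonds change, and O6-C8 has made half of its change by 63% of that stretch. The path has a single stage.

Next, look again at the same four atoms, C3, C4, O6 and C8. 100% into the stretch of the path in which the bonds change, the electronic energy at B3LYP-D3(BJ)/def2-SVP in the gas phase stands at 18.6 kcal/mol below the complex of the two partners; C3-C4 is 1.55 Å long (bond order 0.97), O6-C8 is 1.44 Å long (0.94).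

At 100% of that stretch the path is not yet at its end: the energy there lies 3.5 kcal/mol above the minimum at the product end of the path. The step has a reaction energy of -22.1 kcal/mol at B3LYP-D3(BJ)/def2-SVP in the gas phase, in electronic energy, between the minima at the two ends of the path.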